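The forecaster could see two drawn structures, the list of bonds that change, and the method to be used. The reactant is `C=CC(O)C(C)OC=O` and the product is `C=CC(O)OC(C)C=O`. It could see no energy, no distance and no bond order from the calculation.

What must happen can be read from the drawings. With labels the step is `C=[CH:4][CH:7](C(C)O[CH:8]=[O:6])[OH:1]>>C=[CH:4][CH:8](OC(C)[CH:7]=[O:1])[OH:6]`. The vinyl carbon C4 sits on the carbinol carbon C7 in the reactant and on the former formyl carbon C8 in the product. C7-C4 breaks and C8-C4 forms. The hydroxyl hydrogen H1 changes its oxygen as well: O1-H1 breaks and O6-H1 forms. C7-O1 rises to a double bond. C8-O6 drops to a single bond. The reacting atoms C4, C7, O1, H1, O6 and C8 form a ring of six atoms at the transition state.

How high would the barrier be? The forecaster reasoned that moving a carbon group through such a cyclic array should cost more than moving a hydrogen. It argued that the orbitals on carbon are directional and that partial bonds at two carbons at once would be long and weak. The forecaster judged the proton's passage between the two oxygens to be the easy part. A high barrier was therefore expected.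

Where on the path would the saddle point lie? The forecaster thought that alcohol plus formate ester on one side and hemiacetal plus aldehyde on the other should be roughly balanced in energy. It reasoned that the transition state should then sit in the middle of the path.

How long would the two carbon-carbon contacts be? Both were expected to be stretched and close to one another in length. The forecaster pictured the forming contact as the slightly longer one, since it thought that C8 would still be pyramidalizing while C4 arrives.

Now the optimised structures, beginning with geometry. The bond that is given up starts from a C7-C4 distance of 1.51 Å at the reactant end of the path. The saddle point has a C7-C4 distance of 1.79 Å at the transition state. On this breaking bond, the forecast of 2.05 Å for C7-C4 came out 0.26 Å too long.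

The new carbon-carbon contact comes next. In the same structure the calculation finds a C8-C4 distance of 1.80 Å. The forecast of 2.12 Å for C8-C4 came out 0.32 Å too long. The path closes this contact to a C8-C4 distance of 1.51 Å at the product end of the path.

What of the hydrogen between the two oxygens? The computed saddle point places it with an O1-H1 distance of 1.28 Å at the transition state and an O6-H1 distance of 1.14 Å. The vibration that carries the molecule over the top has a single imaginary frequency of 1070i cm-1. Within that mode, O1-H1 makes up 53% of the stretching of the four forming and breaking bonds in the imaginary mode, and O6-H1 makes up 42% of the stretching of the four forming and breaking bonds in the imaginary mode.

How far have the bonds come at the top? A word on definitions is needed here: charges are IAO charges and bond orders are Wiberg bond orders in the IAO basis. For the two carbon-carbon bonds, C8-C4 has covered 60% of the way to its product bond order at the transition state, while C7-C4 has covered 38% of the way to its product bond order. For the two bonds to H1, O6-H1 and O1-H1 are about equally far along at the transition state. Over the whole set, the four forming and breaking bonds have made 54% of their change in bond order on average at the transition state. As to the place of the saddle point on the path, the blind forecast that the transition state would be central holds: the saddle point is central.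

The energy is left. The convention is this: the level is B3LYP-D3(BJ)/def2-SVP in the gas phase and the energies are given in electronic energy, unless something else is named; a barrier is counted from the minimum at the reactant end of the path. The two ends of the path are separated by a reaction energy in electronic energy between the minima at the two ends of the path at B3LYP-D3(BJ)/def2-SVP in the gas phase that comes to 18.4 kcal/mol. At this level the step is more uphill than the rough balance that the forecaster expected. The climb to the saddle point comes out as a barrier of 62.2 kcal/mol in electronic energy above the minimum at the reactant end of the path at B3LYP-D3(BJ)/def2-SVP in the gas phase. For that height, the blind forecast of 44.0 kcal/mol for the barrier in electronic energy above the minimum at the reactant end of the path at B3LYP-D3(BJ)/def2-SVP in the gas phase came out 18.2 kcal/mol too low.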